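`COC[N:8]=[N+:2]=[N-:5].CC[C:7](C)=[CH2:9]>>CC[C@:7]1(C)[N:8](COC)[N:2]=[N:5][CH2:9]1`

`C[N:8]=[N+:2]=[N-:5].CC[C:7](C)=[CH2:9]>>CC[C@:7]1(C)[N:8](C)[N:2]=[N:5][CH2:9]1`

The pair shown is made of two reactions of a single class: from left to right as drawn, a 1,3-dipolar cycloaddition of an azide to an alkene each time.

The methoxymethyl member and the methyl member share one alkene on the left-hand side, its double bond joining C7, which bears a methyl and an ethyl group, to the methylene end C9. They also share the azide chain N8, N2, N5, drawn with two double bonds, with the positive formal charge on N2 and the negative one on N5. In each member the left-hand side is two separate molecules, azide and alkene, and the right-hand side is one molecule with a ring of five atoms: C7, N8, N2, N5, C9. That right-hand side has two bonds absent from the left-hand side: N8-C7 forms, and N5-C9 forms. No connection between atoms is lost outright, while N8-N2 drops to a single bond and C7-C9 drops to a single bond. The one group that is changed stands on N8 on each side: a methoxymethyl group in the methoxymethyl member, a methyl group in the methyl member. N8 is itself one of the atoms whose bonds change. The methoxymethyl group is attached through its methylene carbon, and its oxygen sits two bonds from N8.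

The reaction energies compared come from the single level B3LYP-D3(BJ)/def2-SVP, for the gas phase; right-hand side less left-hand side, taken between the separate, relaxed molecules of the two sides: that is either member's reaction energy; the four numbers rest on the structures optimised at B3LYP-D3(BJ)/def2-SVP, on which the harmonic frequencies are computed at the same level; lower means more negative or less positive, and a lower member is named only where the two differ by more than 1.0 kcal/mol; the conditions behind a free energy are an ideal gas at 1 atm for each molecule, and 298.15 K; a product that is one molecule has less free motion than the two reactants had, and only the free energy counts that loss of entropy. The methoxymethyl member's reaction energy in electronic energy amounts to -30.4 kcal/mol, the methyl member's to -28.3 kcal/mol; the difference comes to 2.1 kcal/mol, and the lower value belongs to the methoxymethyl member. Taken in free energy, the reaction energy is -12.6 kcal/mol in the methoxymethyl member's case and -10.6 kcal/mol in the methyl member's; the difference comes to 2.0 kcal/mol, and the lower value belongs to the methoxymethyl member. The difference, the methyl member's reaction energy less the methoxymethyl member's, is itself a reaction energy: that of a formal exchange, the methyl member's reaction run forwards and the methoxymethyl member's run backwards. The step from electronic energy to free energy changes the reaction energy of the methoxymethyl member by +17.8 kcal/mol and that of the methyl member by +17.7 kcal/mol; the difference reads +2.1 kcal/mol in electronic energy and +2.0 kcal/mol in free energy and so changes by 0.1 kcal/mol. For this class the count runs over 490 pairs, which draw on 505 reactions: 0.4 kcal/mol is the median size of a difference's change, 17.6 kcal/mol that of a reaction energy's shift; in eight pairs out of ten the change is 0.7 kcal/mol or less; a lower member can be named in electronic energy in 350 pairs: in free energy the same member is lower in 320, the other in 1, and the call is too close in 29; this pair is part of that count. In the case of one more pair from this class, the difference in electronic energy is kept as the estimate in free energy, with 0.7 kcal/mol either way covering eight cases out of ten; the lower member stays the lower in 320 of 350 pairs that can be ranked; one reaction energy alone shifts by 17.6 kcal/mol in the median, at least double the 0.4 kcal/mol of a difference; what is measured is the change of the kind of energy, not the error of the harmonic treatment. This pair: a change of 0.1 kcal/mol in the difference, within the 0.7 kcal/mol that covers eight pairs in ten; the ranking is the same both times: the methoxymethyl member lies lower in electronic energy and in free energy.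

How often such an estimate holds was counted on some computed cases of the class; for further cases it may hold less often.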